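We start with what the drawing shows, and we put the difluoromethyl member on the board: `CC[C:7](C)=[N+:2]=[N-:8].FC(F)C[C:9]#[CH:1]>>CC[C@@:7]1(C)[N:2]=[N:8][CH:1]=[C:9]1CC(F)F`. C7 of the diazo compound carries an ethyl and a methyl group, C1 of the alkyne carries a hydrogen, and C9 carries a methylene. On that methylene stands the difluoromethyl group. The fluoro member has a single fluorine in that place: `[CH:1]#[C:9]CF`. The diazo compound is the same in both. Two bonds form, C7-C9 and N8-C1, and in the drawing C7-N2 drops to a single bond and C1-C9 drops from a triple to a double bond. The drawn product has a five-membered ring. The change we made sits on the methylene next to C9, an atom that gains a bond, and it touches none of the other reacting atoms.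

The forecaster reasoned that the diazo compound would act as a nucleophilic dipole. It reasoned that an alkyne accepting electron density more readily would show a lower barrier. The forecaster argued that neither group could conjugate with the triple bond, and it expected a purely inductive effect weakened by the methylene. The forecaster mistakenly thought that two fluorines on the remote carbon would pull slightly harder than one, whereas the single fluorine sits on the methylene itself, nearer the alkyne, and pulls harder. On that premise it expected a marginally lower barrier for the difluoromethyl member, and it concluded that the two barriers would be effectively the same.

Energies are given in electronic energy at ωB97M-V/def2-TZVP//B3LYP-D3(BJ)/def2-SVP in the gas phase and a barrier is counted from the separated molecules, unless something else is named. The blind forecast that the two barriers would come out about the same does not hold: the barrier in electronic energy above the separated molecules at ωB97M-V/def2-TZVP//B3LYP-D3(BJ)/def2-SVP in the gas phase for the fluoro member, 11.2 kcal/mol, is lower than that for the difluoromethyl member, 12.5 kcal/mol. On the size of the gap, the blind forecast of 0.6 kcal/mol for the gap between the two barriers in electronic energy above the separated molecules at ωB97M-V/def2-TZVP//B3LYP-D3(BJ)/def2-SVP in the gas phase came out 0.7 kcal/mol too small. Counted across the pair, the barrier in electronic energy above the separated molecules at ωB97M-V/def2-TZVP//B3LYP-D3(BJ)/def2-SVP in the gas phase of the difluoromethyl member lies 1.3 kcal/mol above that of the fluoro member.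

Now we look at each member's transition state, where the reacting atoms form a ring of five. Charges are IAO charges and bond orders are Wiberg bond orders in the IAO basis, at B3LYP-D3(BJ)/def2-SVP. For the place of these saddle points on the path, the transition state is early in both members. We ask about the two forming bonds, C7-C9 beside the changed methylene and N8-C1 at the alkyne's terminal carbon. C7-C9 and N8-C1 are about equally far along at the transition state of the fluoro member. Setting the members side by side, the two members are about the same in the mean share of their change in bond order that the two forming bonds have made, the charge on C7, the charge on N8, the charge on C9 and the synchronicity, all at the transition state. We turn to C1, the alkyne carbon that carries the hydrogen: the charge on C1 at the transition state of the fluoro member, -0.22 e, is more positive than that at the transition state of the difluoromethyl member, -0.25 e.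

The step ends at the ring on the right of our drawing, and the reaction energy in electronic energy between the separate, relaxed molecules of the two sides at ωB97M-V/def2-TZVP//B3LYP-D3(BJ)/def2-SVP in the gas phase for the fluoro member, -62.3 kcal/mol, is lower than that for the difluoromethyl member, -60.8 kcal/mol. Finally, the method that supplied the geometries gives its own barriers: the barrier in electronic energy above the separated molecules at B3LYP-D3(BJ)/def2-SVP in the gas phase for the difluoromethyl member, 9.4 kcal/mol, is higher than that for the fluoro member, 8.1 kcal/mol.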